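Look at the groups on the reacting atoms in `C=[C:5]([C:3](C)=O)[C@H:9](C)[OH:8]>>C=[C:5]=[CH:9]C.C[C:3](=O)[OH:8]`: C3 is a ketone carbon with a methyl group, C5 carries a methylene end through its double bond, and C9 bears a methyl group, a hydrogen and the hydroxyl oxygen O8. A carbon-oxygen bond forms, a carbon-carbon bond breaks, a carbon-oxygen bond breaks and a carbon-carbon single bond becomes a double bond: this pattern the step shares with the other members of its class, steps that start from one molecule, all from two public data sets, all recomputed alike. For the class it counts which bonds change and which of them share an atom, nothing else in the molecule; no member has more than 10 non-hydrogen atoms. What are you looking at, then? The reactant `C=[C:5]([C:3](C)=O)[C@H:9](C)[OH:8]` is one molecule holding a methyl ketone and a secondary alcohol, and both hang on C5, the alkene carbon between them. C9 is a stereocentre as drawn. Which atoms trade partners? Start at O8, the oxygen of the alcohol. C9-O8 breaks, and O8 takes up a new bond to the ketone carbon: C3-O8 forms. C3 gives up its link to the alkene carbon: C3-C5 breaks. C9-C5 rises to a double bond. How many atoms take part? At the saddle point, C3, C5, C9 and O8 make up a ring of four atoms. Two molecules come out of the step. One is the allene `C=[C:5]=[CH:9]C`, in which C5 now has double bonds on both sides, to the methylene end and to C9. The other is acetic acid `C[C:3](=O)[OH:8]`, where C3 now bears O8 as its hydroxyl group beside the carbonyl oxygen and the methyl group. Electronic energies in the gas phase, barriers from the minimum at the reactant end of the path; both levels on geometries from B3LYP-D3(BJ)/def2-SVP. Between M06-2X/def2-TZVP and ωB97M-V/def2-TZVP this step's barrier moves by -2.6 kcal/mol: from 73.5 kcal/mol to 70.9 kcal/mol. The 343 steps of its class computed alike show -2.2 kcal/mol in the median for that change, eight of ten between -3.1 kcal/mol and -0.5 kcal/mol: this step lies inside that span. For a next step of this class computed alike, add the class's median to its barrier at M06-2X/def2-TZVP and allow 1.7 kcal/mol either way for the barrier at ωB97M-V/def2-TZVP: of the steps counted, eight of ten or more bear that out. Two distances for this step: 2.6 kcal/mol between its barriers at M06-2X/def2-TZVP and at ωB97M-V/def2-TZVP as they stand, 0.4 kcal/mol once the median is added (71.3 kcal/mol): the latter is within the allowance. The 343 steps counted include this step.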